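`CC(=O)[N-:7]/[N+:6](C)=[N:2]/C(F)F.CC(=O)[C:3]#[CH:9]`

Which bonds have to be made and which broken between N2, C3, N7 and C9 in `CC(=O)[N-:7]/[N+:6](C)=[N:2]/C(F)F.CC(=O)[C:3]#[CH:9]>>CC(=O)[N:7]1[N:6](C)[N:2](C(F)F)[C:3](C(C)=O)=[CH:9]1`?

As drawn, from left to right, this step is a 1,3-dipolar cycloaddition of an azimine to an alkyne.

What is the left-hand molecule? It is an open chain of three nitrogens with N7 and N2 at its ends and N6 in the middle. N7 carries the formal negative charge and an acetyl group. N6 carries the formal positive charge and a methyl group, and a double bond joins it to N2. N2 bears a difluoromethyl group.

What is its partner? It is a small ketone with a terminal alkyne. A triple bond joins C3 and C9; C3 bears the acetyl group and C9 bears one hydrogen.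

What is new on the product side? N2-C3 forms and N7-C9 forms. These two new bonds close the single product molecule, `CC(=O)[C:3]1=[CH:9][N:7](C(C)=O)[N:6](C)[N:2]1C(F)F`, into a ring of five atoms: N7, N6, N2, C3 and C9.

What is gone? Every pair of atoms bonded on the left stays bonded on the right, and the losses lie in the multiple bonds. N2-N6 drops to a single bond. C3-C9 drops to a double bond. The formal charges on N7 and N6 are gone as well, and the product is drawn with none.

Which end of the chain pairs with which alkyne carbon? The nitrogen with the difluoromethyl group pairs with the acetyl-bearing carbon, and the acetyl-bearing nitrogen pairs with the carbon that bears hydrogen. In the ring, C9 stands between the two atoms with acetyl groups.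

In this class two molecules become one; for both reaction energies the reactant side's energy is taken off the product side's: a difference between the separate, relaxed molecules of the two sides; geometries, harmonic frequencies and energies are all computed at B3LYP-D3(BJ)/def2-SVP in the gas phase; 298.15 K, every species an ideal gas at 1 atm.

The electronic reaction energy of this step, -75.7 kcal/mol, becomes -57.6 kcal/mol in free energy: the correction amounts to +18.1 kcal/mol.

The entropy term alone comes to +15.0 kcal/mol: the product is one molecule where two moved and turned freely, and that motion is now vibration; the rest of the correction, +3.1 kcal/mol, is zero-point energy and thermal enthalpy.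

Over all 22,021 computed steps in which two molecules become one, whatever their class, none larger than 28 non-hydrogen atoms, the median correction is +18.1 kcal/mol, four in five from +16.1 kcal/mol to +19.7 kcal/mol; so a step of no known class is estimated by its electronic reaction energy plus 18.1 kcal/mol, with 2.0 kcal/mol as the margin. That count is mostly of cycloadditions, though, and a whole class of any kind can lie outside its margin, often at about 15 kcal/mol.

The 413 steps counted for this class have their median correction at +17.3 kcal/mol, and four in five of the corrections lie between +15.5 kcal/mol and +18.9 kcal/mol; this step's own correction lies inside that range.

On a further step of the class the estimate of the reaction energy in free energy is its electronic reaction energy plus 17.3 kcal/mol, give or take 1.8 kcal/mol (how far that range reaches from its median); the margins told here describe the correction's spread, not the reaction energy's accuracy.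

On this step the rule by the count of molecules gives -57.6 kcal/mol, which is the computed value to the tenth.

The class's rule, worked likewise: -75.7 kcal/mol plus 17.3 kcal/mol gives -58.4 kcal/mol, 0.8 kcal/mol from the computed -57.6 kcal/mol, inside the class's margin of 1.8 kcal/mol; on this step the rule by the count of molecules is the closer of the two.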